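The reactant `C[SiH:8](C)[C@H:6]1[CH:2]=[CH:4][CH:5]=[C:1]1c1ccccc1F` carries a dimethylsilyl group, bound through Si8, on the ring carbon C6, and C6 also holds one hydrogen. One ring neighbour of C6 is C1, which bears an ortho-fluorophenyl group; the other is C2, which bears only hydrogen. The ring has five carbons as drawn, with double bonds at C2-C4 and C5-C1. In the product `C[SiH:8](C)[C@@H:2]1[CH:6]=[C:1](c2ccccc2F)[CH:5]=[CH:4]1` the silyl group stands on C2, and the ortho-fluorophenyl group stands on C1. As drawn, from left to right, this step is a [1,5]-sigmatropic shift of a silyl group around a cyclopentadiene ring.

Read from the two drawings, Si8-C2 forms and Si8-C6 breaks. Around the ring, C6-C1 rises to a double bond, C4-C5 rises to a double bond, C2-C4 drops to a single bond and C5-C1 drops to a single bond. The drawings give no energy for any of this. How high does the saddle point between the two structures lie? What is the energy of the product side against the reactant side? And how far does each number differ from level to level?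

The saddle point and the minima on both sides were optimised at B3LYP-D3(BJ)/def2-SVP, and the other levels discussed here are single points on those structures. The level is B3LYP-D3(BJ)/def2-SVP in the gas phase and the energies are given in electronic energy, unless something else is named; a barrier is counted from the reactant at its lowest located minimum. For the step itself, the calculation gives a 15.7 kcal/mol barrier in electronic energy above the reactant at its lowest located minimum at B3LYP-D3(BJ)/def2-SVP in the gas phase. The two ends of the step come with a reaction energy of 2.5 kcal/mol in electronic energy between the separate, relaxed molecules of the two sides at B3LYP-D3(BJ)/def2-SVP in the gas phase.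

The first single-point level to take up is B3LYP/6-31G(d). The saddle point now comes out with a 13.7 kcal/mol barrier in electronic energy above the reactant at its lowest located minimum at B3LYP/6-31G(d)//B3LYP-D3(BJ)/def2-SVP in the gas phase. For the two ends there is a reaction energy of 0.2 kcal/mol in electronic energy between the separate, relaxed molecules of the two sides at B3LYP/6-31G(d)//B3LYP-D3(BJ)/def2-SVP in the gas phase. Set against B3LYP-D3(BJ)/def2-SVP, B3LYP/6-31G(d)//B3LYP-D3(BJ)/def2-SVP lowers the barrier, counted from the reactant at its lowest located minimum, by 2.0 kcal/mol, both in electronic energy in the gas phase.

What does a different method with a different basis set make of the same step? Next stands M06-2X/def2-TZVP. Its result for the saddle point is a 13.2 kcal/mol barrier in electronic energy above the reactant at its lowest located minimum at M06-2X/def2-TZVP//B3LYP-D3(BJ)/def2-SVP in the gas phase. The two ends carry a reaction energy of 1.5 kcal/mol in electronic energy between the separate, relaxed molecules of the two sides at M06-2X/def2-TZVP//B3LYP-D3(BJ)/def2-SVP in the gas phase. Set against B3LYP-D3(BJ)/def2-SVP, M06-2X/def2-TZVP//B3LYP-D3(BJ)/def2-SVP lowers the barrier, counted from the reactant at its lowest located minimum, by 2.5 kcal/mol, both in electronic energy in the gas phase.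

One level remains, ωB97X-D/6-311+G(d,p). Here the step has a 16.7 kcal/mol barrier in electronic energy above the reactant at its lowest located minimum at ωB97X-D/6-311+G(d,p)//B3LYP-D3(BJ)/def2-SVP in the gas phase. For its two ends the calculation returns a reaction energy of 2.0 kcal/mol in electronic energy between the separate, relaxed molecules of the two sides at ωB97X-D/6-311+G(d,p)//B3LYP-D3(BJ)/def2-SVP in the gas phase. Set against B3LYP-D3(BJ)/def2-SVP, ωB97X-D/6-311+G(d,p)//B3LYP-D3(BJ)/def2-SVP moves the barrier, counted from the reactant at its lowest located minimum, by 1.0 kcal/mol, which counts as about the same, both in electronic energy in the gas phase.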